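Which groups sit on the reacting atoms, and which sit next to them? The reaction as drawn is `CO[C:4](=O)[C@@:7]1(C)[CH:2]=[CH:9][CH:3]=[C:5]1COC(C)=O>>CO[C:4](=O)[C@@:5]1(COC(C)=O)[C:7](C)=[CH:2][CH:9]=[CH:3]1`. The reactant `CO[C:4](=O)[C@@:7]1(C)[CH:2]=[CH:9][CH:3]=[C:5]1COC(C)=O` is a five-membered carbon ring with two carbon-carbon double bonds. Its one saturated ring carbon is C7, and C7 carries two groups: a methyl group and a methoxycarbonyl group, the ester group whose carbonyl carbon is C4. Beside its bond to C7, C4 bears a doubly bonded oxygen and a methoxy group. C5, directly bonded to C7 in the ring, is a doubly bonded ring carbon, and it carries an acetoxymethyl group, a methylene group with an acetate on its oxygen. The other ring neighbour of C7 is C2, which bears one hydrogen. C3, the ring neighbour of C5, also bears one hydrogen, and so does C9, which stands between C2 and C3.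

What stands on the other side of the arrow? The product `CO[C:4](=O)[C@:5]1(COC(C)=O)[CH:3]=[CH:9][CH:2]=[C:7]1C` is an isomer of the reactant with the same five ring atoms, and its saturated ring carbon is C5. C5 carries the methoxycarbonyl group and the acetoxymethyl group. C7 is now a doubly bonded ring carbon and still carries its methyl group. C2, C9 and C3 each still bear one hydrogen. Each side has one stereocentre: C7 in the reactant, C5 in the product.

The step drawn here, read from left to right, is a [1,5]-sigmatropic shift of an acyl group around a cyclopentadiene ring.

Which bonds form and which break? One bond forms and one breaks, and both are bonds of C4: C4-C5 forms and C4-C7 breaks. The ester group thereby passes from C7 to the adjacent ring carbon C5, with both of its oxygens still on C4. The methyl group stays on C7, and the acetoxymethyl group stays on C5.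

What becomes of the double bonds of the ring? C5-C3 drops to a single bond, and C9-C2 drops to a single bond. C7-C2 rises to a double bond, and C3-C9 rises to a double bond. The ring therefore has two double bonds on each side of the arrow, in new positions.

Where on its path does the saddle point of this step lie?

A bond's progress is the share made of its change in Wiberg bond order from end to end of the path; the energies, electronic, in the gas phase, at B3LYP-D3(BJ)/def2-SVP, count from the minimum at the reactant end of the path. 28.6 kcal/mol is the barrier, -2.3 kcal/mol the reaction energy. The saddle point in numbers: C4-C5 1.93 Å (bond order 0.41) and C4-C7 1.95 Å (bond order 0.39).

On the mean the two forming and breaking bonds have come 50% of their way at the saddle point; the 97 steps of its class computed alike show a median of 50%, eight of ten between 48% and 52%: this step lies inside that span. Up to a reaction energy of -1.7 kcal/mol, their median, these steps make up the half with the lower reaction energies, with saddle points at a median of 49%; the other half at 50%: within a point of each other: in this class the two halves do not part; this step is of the half with the lower reaction energies. Taken class by class, 116 classes computed alike: the classes' saddle points lie at a median of 27% in the third with the most downhill median reaction energies (-107.7 kcal/mol to -31.9 kcal/mol), 40% in the middle third, 51% in the third at the uphill end (-6.0 kcal/mol to +37.8 kcal/mol); this step's class, at -1.7 kcal/mol, belongs to the last third; for related steps textbooks know this direction, the more downhill the earlier the saddle point, as the Hammond postulate. A next step of this step's class has 2 points to allow for around the class's median: eight of ten or more of its steps keep within that.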